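Read the groups on the reacting atoms straight off the drawing: `F[B-:9](F)([CH2:7][CH:4]=[CH2:3])[N+:1](CC1OCCO1)=[CH2:2]>>F[B:9](F)[N:1](CC1OCCO1)[CH2:2][CH2:3][CH:4]=[CH2:7]`.

As drawn, from left to right, this step is a transfer of the allyl group from boron to the imine carbon within the adduct of an allylborane with an imine, over a ring of six, giving an aminoborane.

What do you see on the left? Boron B9 carries a formal minus charge. Two fluorine atoms sit on it, along with N1 and the allyl carbon C7. N1 carries the formal plus charge and a double bond to C2, a methylene end. The third group on N1 is a methylene tied to a five-membered ring with two oxygen atoms, and the ring carbon bearing that methylene stands between both oxygens. The allyl group is C7, C4 and C3, with its double bond drawn between C4 and the terminal methylene C3.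

Which bonds change? C3-C2 forms, a new carbon-carbon bond, and C7-B9 breaks. N1-C2 drops to a single bond, C3-C4 drops to a single bond, and C4-C7 rises to a double bond.

What is new on the right? C2 and C3 are now linked methylene groups in an open chain on N1, and that chain ends in the double bond between C4 and the terminal methylene C7. B9 now bears the two fluorine atoms and N1, and the formal charges of B9 and N1 are gone.

Measured from the reactant at its lowest located minimum, the two barriers share one level, B3LYP-D3(BJ)/def2-SVP, which also gave geometries and harmonic frequencies; the gas counts as ideal, 1 atm, 298.15 K; in this class one molecule passes through the saddle point. To reach a free energy of activation the electronic barrier is corrected for zero-point energy, for thermal enthalpy and, through minus the temperature times its change, for entropy. A correction of +3.0 kcal/mol leads from this step's barrier of 5.5 kcal/mol in electronic energy to 8.5 kcal/mol in free energy. A median correction of +1.6 kcal/mol comes from 192 counted steps of the class; the range +1.0 kcal/mol to +2.4 kcal/mol covers four of five; the step told here lies over that range. Expect a further step's barrier in free energy to be its electronic barrier plus 1.6 kcal/mol, with a margin of 0.8 kcal/mol, as in at least four of five counted steps of the class. The rule's answer for this step is 7.1 kcal/mol, the calculated barrier 8.5 kcal/mol; they part by 1.4 kcal/mol: outside the margin.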